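`CC[C:2]1=[CH:1][CH:4]=[CH:6]C1.O=C/[CH:3]=[CH:7]/Cl`

Each member starts from the same partner, `O=C/[CH:3]=[CH:7]/Cl`, which carries the aldehyde group on C3 and a chlorine on C7. The other molecule is a five-membered carbon ring with two double bonds. The group that varies stands on C2, one of the two ring carbons that will bond, so it sits directly on a reacting atom. C6, the other reacting ring carbon, carries a hydrogen, and a methylene carbon joins C6 to C2.

The ethyl member `CC[C:2]1=[CH:1][CH:4]=[CH:6]C1` and the methyl member `C[C:2]1=[CH:1][CH:4]=[CH:6]C1` put a carbon on C2, the methoxy member `COC1=CC=CC1` puts an oxygen there, and the chloro member `ClC1=CC=CC1` puts a chlorine there. The ethyl case, with its labels, stands as the example: `CC[C:2]1=[CH:1][CH:4]=[CH:6]C1.O=C/[CH:3]=[CH:7]/Cl>>CC[C@@:2]12C[C@@H:6]([CH:4]=[CH:1]1)[C@H:3](C=O)[C@H:7]2Cl`.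

In every member two bonds form, C2-C7 and C6-C3, and the reacting atoms make a ring of six atoms at the transition state. C1-C4 rises to a double bond, while C2-C1, C4-C6 and C7-C3 each drop to a single bond. The varied group ends up on the carbon bonded to the chlorine-bearing carbon.

The forecaster reasoned that the partner was electron poor and that the barrier would depend on how well the diene could donate. The forecaster judged that the methoxy group would be the strongest donor and expected that it would give the lowest barrier. The methyl and ethyl groups should be lesser donors and should sit close together. The forecaster reasoned that the ethyl group would add a bit of extra size at C2 and would stand slightly above the methyl group. The chloro group should draw electrons away from the diene and should give the highest barrier.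

Now to the calculation. Energies are given in electronic energy at ωB97M-V/def2-TZVP//B3LYP-D3(BJ)/def2-SVP in the gas phase, unless something else is named, and a barrier is counted from the separated molecules. For the four barriers, the blind forecast that the barriers would rise in the order the methoxy member, the methyl member, the ethyl member and the chloro member does not hold: in rising order of the barrier in electronic energy above the separated molecules at ωB97M-V/def2-TZVP//B3LYP-D3(BJ)/def2-SVP in the gas phase: the ethyl member, 13.2 kcal/mol, and the methyl member, 13.3 kcal/mol, about the same; the chloro member, 14.9 kcal/mol, and the methoxy member, 15.1 kcal/mol, about the same. The series spans a range of 1.9 kcal/mol between the lowest and the highest value of the barrier in electronic energy above the separated molecules at ωB97M-V/def2-TZVP//B3LYP-D3(BJ)/def2-SVP in the gas phase in the series. A second set of barriers spans a range of 2.0 kcal/mol between the lowest and the highest value of the barrier in electronic energy above the separated molecules at B3LYP-D3(BJ)/def2-SVP in the gas phase in the series.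

And the reaction energies? In rising order of the reaction energy in electronic energy between the separate, relaxed molecules of the two sides at ωB97M-V/def2-TZVP//B3LYP-D3(BJ)/def2-SVP in the gas phase: the ethyl member, -31.1 kcal/mol, and the methyl member, -31.1 kcal/mol, and the chloro member, -30.8 kcal/mol, about the same; the methoxy member, -26.9 kcal/mol.

Next comes the inside of the transition state, where bond orders are Wiberg bond orders in the IAO basis and charges are IAO charges, at B3LYP-D3(BJ)/def2-SVP. The transition state is early in all four members. How far have the new bonds come in each member? On average the two forming bonds stand at 37% of their change in bond order at the transition state of the ethyl member, and on average the two forming bonds stand at 37% of their change in bond order at the transition state of the methyl member. On average the two forming bonds stand at 37% of their change in bond order at the transition state of the chloro member, and on average the two forming bonds stand at 40% of their change in bond order at the transition state of the methoxy member.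

How evenly do the bonds change? The carbon-substituted pair comes with a synchronicity of 0.80 at the transition state of the ethyl member and a synchronicity of 0.81 at the transition state of the methyl member. The two members with a heteroatom on the ring come with a synchronicity of 0.85 at the transition state of the chloro member and a synchronicity of 0.90 at the transition state of the methoxy member.

Now to the charges, starting on the chlorine-bearing carbon. In rising order of the charge on C7 at the transition state: the methoxy member, -0.15 e; the chloro member, -0.12 e, and the ethyl member, -0.12 e, and the methyl member, -0.12 e, about the same. The ring carbon that carries the varied group comes next. In rising order of the charge on C2 at the transition state: the chloro member, 0.01 e; the ethyl member, 0.05 e, and the methyl member, 0.05 e, about the same; the methoxy member, 0.23 e.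

Does the charge on C2 go along with the barrier?

Among the four members, in two of the four pairs that differ in both, the lower barrier in electronic energy above the separated molecules at ωB97M-V/def2-TZVP//B3LYP-D3(BJ)/def2-SVP in the gas phase goes with the less positive charge on C2 at the transition state, in the other two with the more positive: the two do not go one way together.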